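`CN(Cc1ccccc1)[C@H]1[C@H]2[C@@H]3C[C@H]4[C@H]5[C@@H]3[C@@H]1[C@H]5[C:4](=[O:2])[C@H]42.[RuH2:5]<-1<-2(<-[C-]#[O+])<-[NH:3](CC[P]1(C)C)CC[P]2(C)C`

Begin at the metal: Ru5 carries the hydride H5, a second hydride without a label, and the nitrogen N3, which bears H3. Beside this complex stands a cage of fused carbon rings with the carbonyl C4-O2 and, elsewhere on the cage, a tertiary amine with a methyl and a benzyl group. Here is the step: `CN(Cc1ccccc1)[C@H]1[C@H]2[C@@H]3C[C@H]4[C@H]5[C@@H]3[C@@H]1[C@H]5[C:4](=[O:2])[C@H]42.[RuH2:5]<-1<-2(<-[C-]#[O+])<-[NH:3](CC[P]1(C)C)CC[P]2(C)C>>CN(Cc1ccccc1)[C@H]1[C@H]2[C@@H]3C[C@H]4[C@H]5[C@@H]3[C@@H]1[C@H]5[C@@H:4]([O-:2])[C@H]42.[RuH+:5]<-1<-2(<-[C-]#[O+])<-[P](C)(C)CC[NH:3]1CC[P]2(C)C`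

The ligands on Ru5 at the start include carbon monoxide and an amine pincer with two dimethylphosphino arms. In the drawing an arrow marks a bond for which the ligand gives both electrons. At the start the two drawn molecules form one complex. The origin of the geometries and energies is a neural network potential named OrbMol v2.

Now follow the labels across the drawing. At the start C4 is a carbonyl carbon. At the end it carries H5, O2 appears as an alkoxide with a negative charge, and Ru5 has a positive charge and keeps its unnamed hydride. The amine on the cage keeps its methyl and benzyl groups in both drawings. In the drawing C4-H5 forms while Ru5-H5 breaks. The step is the shift of a hydride from a pincer complex of ruthenium to a carbonyl group, as far as the ion pair.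

The drawing leaves matters open, and you can put them as questions. Where has H5 got to at the saddle point? C4-H5 measures 1.66 Å in the transition structure, and Ru5-H5 is 1.76 Å at the saddle. At the saddle point the angle Ru5-H5-C4 comes to 148°. How does the carbonyl look at that point? O2-C4 is 1.25 Å at the transition state. Does the pincer nitrogen stay on the metal? At the saddle point Ru5-N3 is 2.18 Å. What is H3 doing meanwhile? O2···H3 measures 1.78 Å in the transition structure, and N3-H3 is 1.03 Å at the saddle. The angle N3-H3-O2 is 159° in the transition structure. Where does H3 finish? H3 stays on N3, and at the end it holds O2 in an ion pair, and its own move was not followed. And H5, once it sits on C4? At the end H5 still bridges to Ru5, though no bond is drawn. What about the ends of the step? Bond lengths at the start and the end are left out, as too few were checked.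

OrbMol v2 imitates ωB97M-V/def2-TZVPD; a small network taught at this level on similar steps corrected the electronic energies. Now turn to the energies. Barriers are counted from the first minimum, in gas-phase electronic energy. From there the step faces a 6.0 kcal/mol barrier. A single conformer and arrangement of the partners was followed, and a lower one may exist. Counted from the start, the final form is 3.1 kcal/mol higher, which leaves 2.9 kcal/mol for the reverse step. In one direction, forward or back, the barrier is near the method's error. The electronic energies contain no zero-point energy, while a hydrogen moves in this step. This is a single step of the cycle, from a complex treated as already formed.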